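Read the structures as drawn first: `C[CH:2]=[N+:4]=[N-:5].COC(=O)C[C:7]#[CH:3]>>COC(=O)C[C:7]1=[CH:3][N:5]=[N:4][C@@H:2]1C`. In the methyl member, C2, the carbon of the diazo group, carries a methyl group. C7, the internal alkyne carbon, carries a methylene arm that ends in the ester group, and C3 is the terminal alkyne carbon. In the hydrogen member, `[CH2:2]=[N+:4]=[N-:5]` stands in place of `C[CH:2]=[N+:4]=[N-:5]`, and C2 carries a hydrogen. The one change therefore sits on an atom that gains a bond. C2-C7 forms and N5-C3 forms, and the drawn product has a ring of five atoms.

What should a methyl group on C2 do to the barrier? The forecaster thought that the methyl group would donate electron density to C2 and make that carbon more nucleophilic. The forecaster reasoned that a more nucleophilic C2 should ease the forming C2-C7 bond and bring the barrier down. The forecaster expected the methyl group to take back some of that gain as it meets the methylene arm on C7. The forecaster judged that the electronic gain should outweigh this. The forecaster concluded that the methyl member should have the lower barrier, and it guessed a definite gap between the two.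

The level is ωB97M-V/def2-TZVP//B3LYP-D3(BJ)/def2-SVP in the gas phase, the energies are given in electronic energy and a barrier is counted from the separated molecules, unless something else is named. For the direction, the blind forecast that the methyl member would have the lower barrier holds: the barrier in electronic energy above the separated molecules at ωB97M-V/def2-TZVP//B3LYP-D3(BJ)/def2-SVP in the gas phase for the methyl member, 13.1 kcal/mol, is lower than that for the hydrogen member, 16.2 kcal/mol. The blind forecast of 1.2 kcal/mol for the gap by which the methyl member would lie below the other, both barriers taken in electronic energy above the separated molecules at ωB97M-V/def2-TZVP//B3LYP-D3(BJ)/def2-SVP in the gas phase, came out 1.9 kcal/mol too small, which counts as a hit.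

What exactly is the gap? In the calculation, the barrier in electronic energy above the separated molecules at ωB97M-V/def2-TZVP//B3LYP-D3(BJ)/def2-SVP in the gas phase of the methyl member lies 3.1 kcal/mol below that of the hydrogen member.

A gap alone says nothing about the transition states, so what has to be known there? The charges are IAO charges and the bond orders are of Wiberg's kind, in the IAO basis, at B3LYP-D3(BJ)/def2-SVP. The group stands on C2, the atom to ask about next. In the optimised structures, the charge on C2 at the transition state of the methyl member, -0.13 e, is more positive than that at the transition state of the hydrogen member, -0.30 e.

And the remaining bonds and atoms of the ring being made? The calculation has it that the two members are about the same in the share of its change in bond order that C2-C7 has made, the share of its change in bond order that N5-C3 has made, the charge on N5, the charge on C7 and the charge on C3, all at the transition state.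

Where on the path does each saddle point stand? Computed, the transition state is early in both members.

Where does the step end? By the calculation, the reaction energy in electronic energy between the separate, relaxed molecules of the two sides at ωB97M-V/def2-TZVP//B3LYP-D3(BJ)/def2-SVP in the gas phase for the hydrogen member, -58.3 kcal/mol, is higher than that for the methyl member, -60.9 kcal/mol.

One doubt remains: what do the barriers look like at the level used for the geometries? There the calculation has it that the barrier in electronic energy above the separated molecules at B3LYP-D3(BJ)/def2-SVP in the gas phase for the hydrogen member, 12.1 kcal/mol, is higher than that for the methyl member, 9.4 kcal/mol.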